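Let us look at what sits on the reacting atoms in `Br[c:9]1o[cH:7][cH:3][cH:8]1.O=C/[CH:5]=[CH:2]/c1ccco1>>O=C[C@@H:5]1[C@@H:7]2O[C@@:9](Br)([CH:8]=[CH:3]2)[C@H:2]1c1ccco1`. On the left we have a five-membered ring whose oxygen is flanked by C9 and C7, and C9 carries the bromine. C3 and C8 complete that ring. In the partner, C5 and C2 share a double bond: C5 carries the formyl group and C2 carries a second furan ring. We draw C9-C2 and C7-C5 as the two new bonds, and C8-C3 rises to a double bond, while C5-C2, C7-C3 and C8-C9 drop to single bonds. That closes an oxygen-bridged ring system with the bromine on C9. As drawn, from left to right, this step is a Diels-Alder reaction. The reacting atoms form a ring of six at the transition state, which is exo, with the formyl group s-cis to the C5-C2 double bond.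

From these structures the forecaster reasoned that the aldehyde group would lower the barrier. It expected the furan ring on C2 to raise the barrier again. It reasoned that bromine would make C9 less nucleophilic, and that pairing C9 with C2 would add a penalty. For the energy of the step, the forecaster reasoned that two pi bonds would be traded for two sigma bonds. It expected the stabilization of the bromofuran ring and the conjugation around the alkene to be lost. It concluded that the step should still run downhill.

Now we need a number, and a convention for it: unless something else is named, an energy here is an electronic energy at ωB97M-V/def2-TZVP on geometries from B3LYP-D3(BJ)/def2-SVP in the gas phase and a barrier is counted from the separated molecules. The calculation gives a barrier of 19.8 kcal/mol at ωB97M-V/def2-TZVP//B3LYP-D3(BJ)/def2-SVP in the gas phase, in electronic energy, above the separated molecules. The blind forecast of 23.0 kcal/mol for the barrier in electronic energy above the separated molecules at ωB97M-V/def2-TZVP//B3LYP-D3(BJ)/def2-SVP in the gas phase was 3.2 kcal/mol too high.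

Let us walk along the kinds of energy. Zero-point energy is the vibrational energy that a molecule keeps even in its lowest vibrational state. With that term included, we write a barrier of 20.7 kcal/mol at ωB97M-V/def2-TZVP//B3LYP-D3(BJ)/def2-SVP in the gas phase, in electronic energy with zero-point energy, above the separated molecules. Enthalpy comes next, with a barrier of 20.2 kcal/mol at ωB97M-V/def2-TZVP//B3LYP-D3(BJ)/def2-SVP in the gas phase, in enthalpy, above the separated molecules. Free energy is the next entry on the board, at a barrier of 34.3 kcal/mol at ωB97M-V/def2-TZVP//B3LYP-D3(BJ)/def2-SVP in the gas phase, in free energy (harmonic, 1 atm), above the separated molecules. Giving the low modes their own treatment, we arrive at a barrier of 35.1 kcal/mol at ωB97M-V/def2-TZVP//B3LYP-D3(BJ)/def2-SVP in the gas phase, in free energy (low modes after Grimme, 1 atm), above the separated molecules. Changing the standard state brings us to a barrier of 33.2 kcal/mol at ωB97M-V/def2-TZVP//B3LYP-D3(BJ)/def2-SVP in the gas phase, in free energy (low modes after Grimme, 1 M), above the separated molecules. Its harmonic counterpart is a barrier of 32.4 kcal/mol at ωB97M-V/def2-TZVP//B3LYP-D3(BJ)/def2-SVP in the gas phase, in free energy (harmonic, 1 M), above the separated molecules.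

So far every count begins at the separated molecules. The two partners also form a complex, and from that zero we write a barrier of 24.3 kcal/mol at ωB97M-V/def2-TZVP//B3LYP-D3(BJ)/def2-SVP in the gas phase, in electronic energy, above the complex of the two partners. The same zero offers a barrier of 26.4 kcal/mol at ωB97M-V/def2-TZVP//B3LYP-D3(BJ)/def2-SVP in the gas phase, in free energy (low modes after Grimme, 1 atm), above the complex of the two partners.

Where does the step lead? The path ends with a reaction energy of -6.3 kcal/mol at ωB97M-V/def2-TZVP//B3LYP-D3(BJ)/def2-SVP in the gas phase, in electronic energy, between the minima at the two ends of the path. Our other level gives a reaction energy of 3.1 kcal/mol at B3LYP-D3(BJ)/def2-SVP in the gas phase, in electronic energy, between the minima at the two ends of the path. The relaxed molecules give a reaction energy of -10.8 kcal/mol at ωB97M-V/def2-TZVP//B3LYP-D3(BJ)/def2-SVP in the gas phase, in electronic energy, between the separate, relaxed molecules of the two sides. The blind forecast of -13.0 kcal/mol for the reaction energy in electronic energy between the separate, relaxed molecules of the two sides at ωB97M-V/def2-TZVP//B3LYP-D3(BJ)/def2-SVP in the gas phase was 2.2 kcal/mol too low.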